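`C[C:7](C)=[N+:8]=[N-:1].C/[CH:4]=[CH:2]\C1CCC1`

Five atoms make up the ring in which the bonds change: C7, N8, N1, C4 and C2. Here is the reaction as drawn, with those atoms labelled: `C[C:7](C)=[N+:8]=[N-:1].C/[CH:4]=[CH:2]\C1CCC1>>C[C:7]1(C)[N:8]=[N:1][C@@H:4](C)[C@H:2]1C1CCC1`. The step drawn here, read from left to right, is a 1,3-dipolar cycloaddition of a diazo compound to an alkene.

Start with the diazo side, `C[C:7](C)=[N+:8]=[N-:1]`. C7 carries two methyl groups and is double-bonded to N8, the middle nitrogen with the formal plus charge, and N8 is joined to N1, the end nitrogen with the formal minus charge. The other partner is the alkene `C/[CH:4]=[CH:2]\C1CCC1`. Its double bond runs between C4, which carries a methyl group, and C2, which carries the cyclobutyl ring, and the drawing puts those two groups on the same side of the double bond.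

Now read across to the product, `C[C@@H:4]1[N:1]=[N:8][C:7](C)(C)[C@@H:2]1C1CCC1`. It is a ring of five atoms, with two neighbouring nitrogens and three carbons. Two bonds form: C7-C2 and N1-C4. C7-N8 drops to a single bond, and C2-C4 drops to a single bond. N8 and N1 stay joined by a drawn double bond, and neither carries a formal charge in the product. C4 and C2 each keep their one hydrogen and become stereocentres.

Two things are open for anyone planning this step: where the highest point of the path lies, and how the two new bonds keep time with each other.

For the energies, unless something else is named, barriers are counted from the complex of the two partners and given in electronic energy, in the gas phase, at B3LYP-D3(BJ)/def2-SVP. For the bonds, bond orders are Wiberg bond orders in the IAO basis and charges are IAO charges.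

Look at the pairs C7 and C2, and N1 and C4: the point at 24% of the stretch of the path in which the bonds change has an electronic energy at B3LYP-D3(BJ)/def2-SVP in the gas phase of 14.4 kcal/mol above the complex of the two partners, with 2.48 Å for C7-C2 (bond order 0.16), 2.40 Å for N1-C4 (0.15).

Where does the transition state lie? The transition state comes at 40% of the stretch of the path in which the bonds change.

How high does the path stand there? The calculation gives a barrier that comes to 16.8 kcal/mol in electronic energy above the complex of the two partners at B3LYP-D3(BJ)/def2-SVP in the gas phase. Beside it stands a barrier that comes to 18.5 kcal/mol in electronic energy above the complex of the two partners at ωB97M-V/def2-TZVP//B3LYP-D3(BJ)/def2-SVP in the gas phase.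

How far have the two new bonds come at that point? The two forming bonds have made 32% of their change in bond order at the transition state, on average: by that measure (under 40% early, over 60% late) it is early; where it lies on the way, in per cent of the stretch, is another measure.

Do C7-C2 and N1-C4 change together, or one after the other? Along the path C7-C2 and N1-C4 change together. C7-C2 has made half of its change by 51% of the stretch of the path in which the bonds change, and N1-C4 has made half of its change by 53% of that stretch. Along the path the bonds change in one stage.

Look again at C7 and C2, and at N1 and C4: the point at 96% of the stretch of the path in which the bonds change has an electronic energy at B3LYP-D3(BJ)/def2-SVP in the gas phase of 18.0 kcal/mol below the complex of the two partners, with 1.70 Å for C7-C2 (bond order 0.90), 1.65 Å for N1-C4 (0.88).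

The point at 96% of that stretch is not the path's end: its energy stands 11.6 kcal/mol above the minimum at the product end of the path. The step carries a -29.6 kcal/mol reaction energy in electronic energy between the minima at the two ends of the path at B3LYP-D3(BJ)/def2-SVP in the gas phase. This step's reaction energy is better taken from ωB97M-V/def2-TZVP, which on the same geometries gives -38.7 kcal/mol.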